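Start with what sits on the reacting carbons, as drawn: `C[c:5]1[n:7][cH:11][cH:2][n:9][n:8]1.C[C:1]([N+](=O)[O-])=[CH2:6]>>C[C@:5]12[N:7]=[CH:11][C@H:2]([N:9]=[N:8]1)[C@@:1](C)([N+](=O)[O-])[CH2:6]2`. The step drawn here, read from left to right, is a Diels-Alder reaction of an azine with an alkene. The azine is `C[c:5]1[n:7][cH:11][cH:2][n:9][n:8]1`, a six-membered ring of three nitrogens and three carbons. N8 and N9 are neighbours, N7 is separated from N8 by C5, and N7 is separated from N9 by the pair C11 and C2. A methyl group sits on C5, and that carbon has a ring nitrogen on each side, N7 and N8. C2 lies opposite C5 in the ring. It carries a hydrogen, with N9 on one side and C11, which also carries a hydrogen, on the other. The alkene is `[CH2:6]=[C:1](C)[N+](=O)[O-]`. Its C1 carries a methyl group and a nitro group, the nitrogen of that group being attached directly to C1, while its other alkene carbon, C6, is a plain methylene end.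

Now the bonds. Two new bonds link the partners across the azine ring: C5-C6 forms at the ring carbon with the methyl group, and C2-C1 forms at the ring carbon with the hydrogen. The methylene end of the alkene therefore goes to the methyl-bearing carbon, and the carbon with the nitro group goes to the carbon with the hydrogen. No bond breaks in this step as drawn. The remaining changes are changes of bond order. C6-C1 drops to a single bond. In the azine ring, C5-N8, N9-C2, C5-N7 and C11-C2 each drop to a single bond, while N8-N9 rises to a double bond and N7-C11 rises to a double bond.

The product is `C[C@:5]12[CH2:6][C@:1](C)([N+](=O)[O-])[C@H:2]([CH:11]=[N:7]1)[N:9]=[N:8]2`, a bridged bicyclic compound with C5 and C2 as its bridgeheads. Three bridges of two atoms each link them: N8 and N9, N7 and C11, and C6 and C1. C5 has four single bonds, to its methyl group, N7, N8 and C6. C2 keeps its hydrogen, and C1 keeps its methyl and nitro groups, next to bridgehead C2. The drawing gives C5, C2 and C1 each a defined configuration.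

At B3LYP-D3(BJ)/def2-SVP in the gas phase: electronic energies, counted from the complex of the two partners; a bond's progress is the share made of its change in Wiberg bond order between the path's two ends. This step's barrier is 25.3 kcal/mol and its reaction energy -4.9 kcal/mol. At the saddle point C5-C6 measures 2.05 Å (bond order 0.45) and C2-C1 measures 2.17 Å (bond order 0.37). 43%: so far, on the mean, the two forming bonds have come at the saddle point; over 210 steps of the class, computed alike, the median is 42%, and the middle eight tenths run from 39% to 44%: this step lies at the upper edge of that span, within a point of its end. These steps split at their median reaction energy, -7.0 kcal/mol: the more downhill half has its saddle points at a median of 41%, the other half at 43%: in this class the bonds have come less far at the saddle points of the more downhill steps; this step is of the less downhill half. Its class beside two others computed alike, in the order of their median reaction energies; each gives that median and the median of how far the bonds have come at the saddle points: a 1,3-dipolar cycloaddition of an azomethine imine to an alkyne, 57 steps: -58.7 kcal/mol, 24%; a 1,3-dipolar cycloaddition of an azide to an alkene, 434 steps: -21.0 kcal/mol, 35%; this step's class, 210 steps: -7.0 kcal/mol, 42%. Within 3 points of the median of this step's class: there lie eight of ten or more of its steps, and so much a next step of the class has to allow for; less far the more downhill that next step is. For steps of this kind the more reliable ωB97M-V/def2-TZVP puts the reaction energy about 6 kcal/mol lower than B3LYP-D3(BJ)/def2-SVP does, which would make it about -11 kcal/mol for this step. At ωB97M-V/def2-TZVP the median reaction energy for this step's class would be about -13 kcal/mol in place of -7.0 kcal/mol.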